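`CCC[C:8](=[O:9])[CH2:4][Si:3](C)(C)C>>CCC[C:8]([O:9][Si:3](C)(C)C)=[CH2:4]`

`C[Si:3](C)(C)[CH2:4][C:8](C1CC1)=[O:9]>>C[Si:3](C)(C)[O:9][C:8](C1CC1)=[CH2:4]`

The pair shown is made of two reactions of a single class: from left to right as drawn, a 1,3-shift of a silyl group from carbon to oxygen each time.

In both the propyl member and the cyclopropyl member, the left-hand side is a single molecule with the same reacting core: a trimethylsilyl group, attached through Si3, stands on the methylene carbon C4, and C4 is bonded to the carbonyl carbon C8, with O9 doubly bonded to C8. The right-hand side of each reaction is also a single molecule, a silyl enol ether made of the same atoms: Si3 is now bonded to O9, and C4 is a terminal methylene carbon doubly bonded to C8. For both members, the new bond on the right-hand side is Si3-O9, and Si3-C4 is gone. C4-C8 rises to a double bond, and C8-O9 drops to a single bond. The one group that is changed is the remaining substituent on the carbonyl carbon. The propyl member carries an open chain of three carbons there, and the cyclopropyl member a ring of three carbons. On the left-hand and right-hand sides alike, this group is bonded directly to C8, an atom whose bonds change.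

A difference of 1.0 kcal/mol or less is too close to call; above that, the lower reaction energy is the more negative or less positive one; either member's reaction energy is a difference between the reactant and the product, each at its lowest located minimum: right-hand side less left-hand side; neither the level nor the medium changes: each number is a reaction energy at B3LYP-D3(BJ)/def2-SVP in the gas phase; structures are not part of the comparison: reactants and products are those of B3LYP-D3(BJ)/def2-SVP, and so are the harmonic frequencies; in the zero-point-corrected energy each molecule's electronic energy is raised by the zero-point energy of its harmonic vibrations.

For the reaction energy in electronic energy the calculation returns -7.0 kcal/mol for the propyl member and -5.8 kcal/mol for the cyclopropyl member: a difference of 1.2 kcal/mol, and the propyl member lies lower.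

The reaction energies in the zero-point-corrected energy are -6.9 kcal/mol (the propyl member) and -6.0 kcal/mol (the cyclopropyl member): too close to call, the difference being 0.9 kcal/mol.

Run the cyclopropyl member's reaction forwards and the propyl member's backwards, on paper: the energy of that exchange is the cyclopropyl member's reaction energy less the propyl member's.

From electronic energy to the zero-point-corrected energy, +0.1 kcal/mol is the shift of the propyl member's reaction energy and -0.2 kcal/mol that of the cyclopropyl member's; that takes the difference from +1.2 kcal/mol to +0.9 kcal/mol: a change of 0.3 kcal/mol.

For 196 pairs from 185 reactions of the class, this change of the kind of energy shifts a reaction energy by 0.2 kcal/mol and the difference within a pair by 0.2 kcal/mol, median sizes; in eight pairs out of ten the difference changes by at most 0.4 kcal/mol; a lower member can be named in electronic energy in 145 pairs: in the zero-point-corrected energy the same member is lower in 143, the other in none, and the call is too close in 2; this pair was itself counted.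

For one more pair from the class, the difference in the zero-point-corrected energy can be put equal to the one in electronic energy, a rule that is off by 0.4 kcal/mol or less eight times out of ten; the ranking is kept in 143 of 145 ranked pairs; single reaction energies are shifted no more than differences in this class: 0.2 kcal/mol against 0.2 kcal/mol in the median; what is measured is the change of the kind of energy, not the error of the harmonic treatment.

Held against that rule, this pair's difference changes by 0.3 kcal/mol, within the rule's 0.4 kcal/mol; and a ranking is possible in electronic energy (the propyl member lower) but not in the zero-point-corrected energy.

How often such an estimate holds was counted on some computed cases of the class; for further cases it may hold less often.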